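The frontier orbital energies are the place to start, and they need two named molecules: partner A is `[CH:6]#[C:8]OCC`, which bears C6 and C8, and partner B is `[BH:5]1OCCO1`, which bears H5 and B5. One convention has to be fixed before any energy enters: unless the sentence names something else, read every energy as electronic energy at ωB97M-V/def2-TZVP on geometries from B3LYP-D3(BJ)/def2-SVP in the gas phase and every barrier as measured from the complex of the two partners. Partner A has the HOMO of partner A at -6.5 eV at B3LYP-D3(BJ)/def2-SVP and the LUMO of partner A at 1.3 eV at B3LYP-D3(BJ)/def2-SVP. Partner B has the HOMO of partner B at -7.8 eV at B3LYP-D3(BJ)/def2-SVP and the LUMO of partner B at 0.8 eV at B3LYP-D3(BJ)/def2-SVP. Which pairing of a filled with an empty orbital lies closer? The gap from the HOMO of partner A to the LUMO of partner B at B3LYP-D3(BJ)/def2-SVP, 7.4 eV, is smaller than the gap from the HOMO of partner B to the LUMO of partner A at B3LYP-D3(BJ)/def2-SVP, 9.1 eV.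

What reaction do these levels belong to? As drawn, it reads `CCO[C:8]#[CH:6].C1CO[BH:5]O1>>CCO/[CH:8]=[CH:6]/[B:5]1OCCO1`. As drawn, from left to right, this step is a hydroboration of an alkyne by a free monomeric borane, boron and hydrogen adding to one side over four centres.

The drawing settles what has to change. C6-B5 forms, C8-H5 forms and B5-H5 breaks, and the triple bond between C6 and C8 becomes a double bond in the product. C8 carries the ethoxy group through its oxygen, C6 keeps its own hydrogen, and boron sits in a five-membered ring between two oxygens. The drawing leaves the rest open. Does the path pass through an intermediate? What are the distances at the saddle point? How far has each bond come? Which partner gives electrons, and what does the bending cost?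

Take the path first: along the path the bonds change in one stage. The optimised structure has lengths of 1.71 Å for C6-B5 and 1.77 Å for C8-H5 and 1.29 Å for B5-H5 at the transition state. The yardsticks are a B5-H5 distance of 1.20 Å at the reactant end of the path, a C6-B5 distance of 1.53 Å at the product end of the path and a C8-H5 distance of 1.10 Å.

Progress needs a common scale, and here the charges are IAO charges and the bond orders are of Wiberg's kind, in the IAO basis, at B3LYP-D3(BJ)/def2-SVP. C6-B5 has made 58% of its change in bond order at the transition state, while C8-H5 has made 16% of its change in bond order. B5-H5 has made 28% of its change in bond order. Two comparisons can be drawn from this: at the transition state, C8-H5 is less advanced than C6-B5, and at the transition state, C6-B5 is further along than B5-H5. Where does this point lie between reactant and product? The three forming and breaking bonds have made 34% of their change in bond order on average at the transition state, and the transition state is early.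

Now the direction of electron flow. Partner A has given up 0.31 e of charge at the transition state, and partner B has taken up 0.31 e of charge at the transition state.

What has to be paid to bend each molecule into shape? The electronic distortion energy of partner A at B3LYP-D3(BJ)/def2-SVP in the gas phase, 12.8 kcal/mol, is smaller than that of partner B, 30.0 kcal/mol. Against this the calculation sets an electronic interaction energy of -19.5 kcal/mol between the two distorted partners at the transition state at B3LYP-D3(BJ)/def2-SVP in the gas phase. The 12.8 kcal/mol of electronic energy to distort partner A, the 30.0 kcal/mol of electronic energy to distort partner B and the electronic interaction energy of -19.5 kcal/mol between them add up to the barrier of 23.3 kcal/mol in electronic energy above the separated molecules at B3LYP-D3(BJ)/def2-SVP in the gas phase.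

How high is the step itself? The answer is a barrier of 29.2 kcal/mol in electronic energy above the complex of the two partners at ωB97M-V/def2-TZVP//B3LYP-D3(BJ)/def2-SVP in the gas phase. And where does the step end? It ends with a -56.7 kcal/mol reaction energy in electronic energy between the minima at the two ends of the path at ωB97M-V/def2-TZVP//B3LYP-D3(BJ)/def2-SVP in the gas phase.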